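A: Start from the drawn reactant `CO[C:3](=[CH2:1])[O:9][CH2:2][C:4](C(=O)N(C)C)=[CH2:7]`. A methoxy group sits on C3, O9 links C3 to C2, and C4 bears the dimethylcarbamoyl group. The other reactant, `CO[C:3](=[CH2:1])[O:9][CH2:2][C:4](c1ccc(Cl)cc1)=[CH2:7]`, has a 4-chlorophenyl group on C4 in its place, and the rest is the same.

B: Which bonds change?

A: The step is drawn as `CO[C:3](=[CH2:1])[O:9][CH2:2][C:4](C(=O)N(C)C)=[CH2:7]>>CO[C:3]([CH2:1][CH2:7][C:4](C(=O)N(C)C)=[CH2:2])=[O:9]`. C1-C7 forms and O9-C2 breaks, and the reacting atoms make up a ring of six atoms.

B: Where does the varied group stand relative to those two bonds?

A: C4 belongs to neither of them. It is bonded to C2 and to C7, one atom away from each bond.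

B: What would one expect from the structures alone?

A: The forecaster reasoned that the allyl fragment would carry some positive character with O9-C2 loosening. It argued that the dimethylcarbamoyl group would withdraw density from that fragment and raise the barrier somewhat. It expected the 4-chlorophenyl group to conjugate equally well or slightly better with the allyl fragment at the transition state. The forecaster concluded that the 4-chlorophenyl member would have the lower barrier. It expected a small gap since C4 should be the carbon of the allyl unit that feels charge the least. Here the level is ωB97M-V/def2-TZVP//B3LYP-D3(BJ)/def2-SVP in the gas phase, energies are told in electronic energy and a barrier is measured from the reactant at its lowest located minimum, save where something else is named. The blind forecast that the 4-chlorophenyl member would have the lower barrier does not hold: the barrier in electronic energy above the reactant at its lowest located minimum at ωB97M-V/def2-TZVP//B3LYP-D3(BJ)/def2-SVP in the gas phase for the 4-chlorophenyl member, 22.9 kcal/mol, is higher than that for the dimethylcarbamoyl member, 21.8 kcal/mol. As to the size of the gap, the blind forecast of 1.5 kcal/mol for the gap by which the 4-chlorophenyl member would lie below the other, both barriers taken in electronic energy above the reactant at its lowest located minimum at ωB97M-V/def2-TZVP//B3LYP-D3(BJ)/def2-SVP in the gas phase, came out 2.6 kcal/mol too large.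

B: And stated from one member to the other?

A: The barrier in electronic energy above the reactant at its lowest located minimum at ωB97M-V/def2-TZVP//B3LYP-D3(BJ)/def2-SVP in the gas phase of the 4-chlorophenyl member lies 1.1 kcal/mol above that of the dimethylcarbamoyl member.

B: Which bond do you look at in each transition state?

A: The breaking one, O9-C2, which ends on C2 beside C4. In the optimised structures, O9-C2 at the transition state of the 4-chlorophenyl member, 1.82 Å, is longer than that bond at the transition state of the dimethylcarbamoyl member, 1.72 Å. By bond order is meant the Wiberg bond order in the IAO basis, at B3LYP-D3(BJ)/def2-SVP. Counted that way, the share of its change in bond order that O9-C2 has made at the transition state of the dimethylcarbamoyl member, 36%, is smaller than that at the transition state of the 4-chlorophenyl member, 44%.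

B: And the forming bond?

A: In the calculation, C1-C7 at the transition state of the dimethylcarbamoyl member, 2.28 Å, is shorter than that bond at the transition state of the 4-chlorophenyl member, 2.40 Å. By bond order, the share of its change in bond order that C1-C7 has made at the transition state of the dimethylcarbamoyl member, 32%, and that at the transition state of the 4-chlorophenyl member, 29%, are about the same.

B: How do the two bonds stand in each saddle point?

A: The transition state is early in both members. For the carbamoyl case, at the transition state of the dimethylcarbamoyl member, O9-C2 and C1-C7 are about equally far along.

B: Where does each step end?

A: The reaction energy in electronic energy between the reactant and the product, each at its lowest located minimum at ωB97M-V/def2-TZVP//B3LYP-D3(BJ)/def2-SVP in the gas phase for the 4-chlorophenyl member, -36.8 kcal/mol, is higher than that for the dimethylcarbamoyl member, -39.1 kcal/mol.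

B: And the barriers from the geometry calculation alone?

A: The barrier in electronic energy above the reactant at its lowest located minimum at B3LYP-D3(BJ)/def2-SVP in the gas phase for the dimethylcarbamoyl member, 18.0 kcal/mol, and that for the 4-chlorophenyl member, 18.7 kcal/mol, are about the same.

B: Does the O9-C2 distance at the transition state go along with the barrier here?

A: In this pair the lower barrier in electronic energy above the reactant at its lowest located minimum at ωB97M-V/def2-TZVP//B3LYP-D3(BJ)/def2-SVP in the gas phase goes with the shorter O9-C2 distance at the transition state.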